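`O=[N+:6]([O-])[C:8](c1ccncc1)(c1ccncc1)[C:2](=[O:5])[O-:9]`

Take C8: it carries four groups and no hydrogen, namely two pyridine rings, the nitro group through N6, and the carboxylate carbon C2. C2 holds O5 and O9, and the drawing puts a negative charge on O9. N6 has a formal plus charge, with one oxygen joined by a double bond and the other carrying a minus. The reaction as drawn is `O=[N+:6]([O-])[C:8](c1ccncc1)(c1ccncc1)[C:2](=[O:5])[O-:9]>>[O:5]=[C:2]=[O:9].[O-][N+:6]([O-])=[C:8](c1ccncc1)c1ccncc1`.

The step drawn here, read from left to right, is a loss of carbon dioxide from a nitroacetate anion.

One bond breaks, C2-C8. O9-C2 rises to a double bond, which makes C2 the carbon of carbon dioxide. C8-N6 rises to a double bond too, the double bond from N6 to oxygen drops to a single bond, and the remaining fragment has two rings on C8 and a negative charge on each oxygen of N6.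

How high is the climb to the saddle point for breaking C2-C8? And what does "the barrier" mean here: from which minimum is it counted, and what happens to the figure when the energy method or the surrounding medium changes? There is one reactant here, and the count starts from it. Here the level is ωB97M-V/def2-TZVP//B3LYP-D3(BJ)/ma-def2-SVP (with p functions on hydrogen) in a conductor-like polarizable continuum model of water, energies are told in electronic energy and a barrier is measured from the reactant at its lowest located minimum, save where something else is named; the geometries were optimised in that medium too.

For breaking C2-C8, the calculation finds a 10.6 kcal/mol barrier at ωB97M-V/def2-TZVP//B3LYP-D3(BJ)/ma-def2-SVP (with p functions on hydrogen) in a conductor-like polarizable continuum model of water, in electronic energy, above the reactant at its lowest located minimum. A second starting point lies at the reactant end of the path, the minimum that connects directly to the saddle point. The same saddle point has a 10.5 kcal/mol barrier at ωB97M-V/def2-TZVP//B3LYP-D3(BJ)/ma-def2-SVP (with p functions on hydrogen) in a conductor-like polarizable continuum model of water, in electronic energy, above the minimum at the reactant end of the path.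

Now hold the geometries still and swap the energy method. The barrier in electronic energy above the reactant at its lowest located minimum in a conductor-like polarizable continuum model of water, always with the saddle point and the minima on both sides as optimised at B3LYP-D3(BJ)/ma-def2-SVP (with p functions on hydrogen), comes to 6.7 kcal/mol at B3LYP-D3(BJ)/ma-def2-SVP (with p functions on hydrogen), 9.0 kcal/mol at M06-2X/def2-TZVP, 7.2 kcal/mol at PBE0-D3(BJ)/def2-TZVP and 10.6 kcal/mol at ωB97M-V/def2-TZVP.

What does the surrounding medium do to the count? Three comparisons answer on one set of geometries. The barrier, counted from the reactant at its lowest located minimum, rises by 6.0 kcal/mol on the way from the gas phase into a conductor-like polarizable continuum model of dichloromethane, at B3LYP-D3(BJ)/ma-def2-SVP (with p functions on hydrogen), both on the geometries optimised in a conductor-like polarizable continuum model of water, in electronic energy. The second comparison runs the same way: the barrier, counted from the reactant at its lowest located minimum, rises by 6.7 kcal/mol on the way from the gas phase into a conductor-like polarizable continuum model of acetonitrile, at B3LYP-D3(BJ)/ma-def2-SVP (with p functions on hydrogen), both on the geometries optimised in a conductor-like polarizable continuum model of water, in electronic energy. In the third, the barrier, counted from the reactant at its lowest located minimum, rises by 6.8 kcal/mol on the way from the gas phase into a conductor-like polarizable continuum model of water, at B3LYP-D3(BJ)/ma-def2-SVP (with p functions on hydrogen), both on the geometries optimised in a conductor-like polarizable continuum model of water, in electronic energy.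

Where does the step lead, once C2-C8 is gone and carbon dioxide has left? The step has a reaction energy of -2.4 kcal/mol at ωB97M-V/def2-TZVP//B3LYP-D3(BJ)/ma-def2-SVP (with p functions on hydrogen) in a conductor-like polarizable continuum model of water, in electronic energy, between the minima at the two ends of the path. It also has a reaction energy of -6.3 kcal/mol at B3LYP-D3(BJ)/ma-def2-SVP (with p functions on hydrogen) in a conductor-like polarizable continuum model of water, in electronic energy, between the minima at the two ends of the path.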